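Look at what sits around the reacting atoms in `C=C/[CH:3]=[CH:9]\[CH:1]=[C:6](\C)[CH2:8]CC>>C=C[CH2:3]/[CH:9]=[CH:1]\[C:6](C)=[CH:8]\CC`. C8 carries an ethyl group as well as H8. Its neighbour C6 carries a methyl group. At the far end of the chain, C3 carries a vinyl group. H8 leaves C8 for C3: H8-C8 breaks and H8-C3 forms. C8-C6 and C1-C9 each rise to a double bond, while C6-C1 and C9-C3 each drop to a single bond.

As drawn, from left to right, this step is a [1,5]-sigmatropic hydrogen shift.

The forecaster expected each of these groups to ease the shift compared with the unsubstituted chain. The ethyl group should weaken the bond that breaks and should steady the radical-like character growing at C8. The methyl group on C6 should add donation into the six-electron array. The vinyl group on C3 should draw the transition state into a longer conjugated system.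

For the energy of the step, the forecaster reasoned that the alkene substitution stays the same on both sides. It reasoned that the conjugated triene would give way to a conjugated diene plus an isolated vinyl group. That lost conjugation should cost some energy. The trisubstituted double bond carrying the ethyl group should pay a part of it back, and easing of the cis-configured triene should pay back a part too. The forecaster expected the step to end slightly uphill.

Now the numbers. Energies are given in electronic energy at ωB97M-V/def2-TZVP//B3LYP-D3(BJ)/def2-SVP in the gas phase, unless something else is named, and a barrier is counted from the reactant at its lowest located minimum. The calculation places the saddle point at a 42.8 kcal/mol barrier in electronic energy above the reactant at its lowest located minimum at ωB97M-V/def2-TZVP//B3LYP-D3(BJ)/def2-SVP in the gas phase. The blind forecast of 34.0 kcal/mol for the barrier in electronic energy above the reactant at its lowest located minimum at ωB97M-V/def2-TZVP//B3LYP-D3(BJ)/def2-SVP in the gas phase lies 8.8 kcal/mol under the calculated value.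

That bare figure is only the start of the list. With zero-point energy the climb comes to a 39.2 kcal/mol barrier in electronic energy with zero-point energy above the reactant at its lowest located minimum at ωB97M-V/def2-TZVP//B3LYP-D3(BJ)/def2-SVP in the gas phase. Enthalpy gives a 38.6 kcal/mol barrier in enthalpy above the reactant at its lowest located minimum at ωB97M-V/def2-TZVP//B3LYP-D3(BJ)/def2-SVP in the gas phase.

The activation term a chemist turns into a rate is the gap between the reactant and the saddle point with heat and entropy counted in. The harmonic treatment gives a 40.6 kcal/mol barrier in free energy (harmonic, 1 atm) above the reactant at its lowest located minimum at ωB97M-V/def2-TZVP//B3LYP-D3(BJ)/def2-SVP in the gas phase. Low modes after Grimme give a 40.0 kcal/mol barrier in free energy (low modes after Grimme, 1 atm) above the reactant at its lowest located minimum at ωB97M-V/def2-TZVP//B3LYP-D3(BJ)/def2-SVP in the gas phase. Switching the standard state gives a 40.6 kcal/mol barrier in free energy (harmonic, 1 M) above the reactant at its lowest located minimum at ωB97M-V/def2-TZVP//B3LYP-D3(BJ)/def2-SVP in the gas phase and a 40.0 kcal/mol barrier in free energy (low modes after Grimme, 1 M) above the reactant at its lowest located minimum at ωB97M-V/def2-TZVP//B3LYP-D3(BJ)/def2-SVP in the gas phase.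

Where does the step lead? The path ends with a reaction energy of -0.4 kcal/mol in electronic energy between the minima at the two ends of the path at ωB97M-V/def2-TZVP//B3LYP-D3(BJ)/def2-SVP in the gas phase. The same two ends show a reaction energy of 1.5 kcal/mol in electronic energy between the minima at the two ends of the path at B3LYP-D3(BJ)/def2-SVP in the gas phase. The relaxed molecules show a reaction energy of 5.7 kcal/mol in electronic energy between the separate, relaxed molecules of the two sides at ωB97M-V/def2-TZVP//B3LYP-D3(BJ)/def2-SVP in the gas phase. The blind forecast of 3.0 kcal/mol for the reaction energy in electronic energy between the separate, relaxed molecules of the two sides at ωB97M-V/def2-TZVP//B3LYP-D3(BJ)/def2-SVP in the gas phase lies 2.7 kcal/mol under the calculated value.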